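I start at the reactant end, where every bond still stands as drawn on the left. The reaction as drawn is `Fc1c(F)c(F)c([C:5]#[N+:9][S-:8])c(F)c1F.C[C:2]#[C:3]CO>>C[c:2]1[c:5](-c2c(F)c(F)c(F)c(F)c2F)[n:9][s:8][c:3]1CO`. I read the partners one at a time. One partner is `Fc1c(F)c(F)c([C:5]#[N+:9][S-:8])c(F)c1F`. It has a benzene ring with five fluorines, and the remaining ring carbon holds C5. C5 is joined by a triple bond to N9, and N9 is joined to S8. N9 carries a formal plus charge and S8 a formal minus charge. That chain of three atoms is the reacting end of this partner. The other partner is `C[C:2]#[C:3]CO`. Its C2 and C3 share a triple bond. C2 holds a methyl group and C3 holds a hydroxymethyl group.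

Now the right side. The product `C[c:2]1[c:5](-c2c(F)c(F)c(F)c(F)c2F)[n:9][s:8][c:3]1CO` holds a ring of five atoms: three carbons, one nitrogen and one sulfur. Going round it I read C2, C5, N9, S8 and C3. I check the links. C5 now holds C2, N9 and the fluorinated ring. S8 holds N9 and C3. So two bonds form, C5-C2 and S8-C3. No bond breaks in the drawing. The methyl group, the hydroxymethyl group and the five fluorines keep their places. C5-N9 and C2-C3 are triple bonds on the left and ring bonds on the right. That is the map, and I commit to it.

As drawn, from left to right, this step is a 1,3-dipolar cycloaddition of a nitrile sulfide to an alkyne. Along the path the bonds change in one stage. Before I walk the path I pin down my terms. By bond order is meant the Wiberg bond order in the IAO basis. What follows is electronic energy at B3LYP-D3(BJ)/def2-SVP in the gas phase wherever nothing else is named, with each barrier counted from the complex of the two partners.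

Where does the transition state lie? The transition state comes at 22% of the stretch of the path in which the bonds change. I stop there and look at C5 with C2 and at S8 with C3. 22% into the stretch of the path in which the bonds change, the electronic energy at B3LYP-D3(BJ)/def2-SVP in the gas phase stands at 17.9 kcal/mol above the complex of the two partners; C5-C2 is 2.40 Å long (bond order 0.20), S8-C3 is 2.68 Å long (0.21). How high is that climb? The calculation gives a barrier of 17.9 kcal/mol in electronic energy above the complex of the two partners at B3LYP-D3(BJ)/def2-SVP in the gas phase. Beside it stands a barrier of 19.5 kcal/mol in electronic energy above the complex of the two partners at ωB97M-V/def2-TZVP//B3LYP-D3(BJ)/def2-SVP in the gas phase. How far have the bond changes come at this saddle point? Judged by how far the bond changes have come at the transition state, 17% on average (under 40% early, over 60% late), the transition state is early; the per cent of the stretch says where it lies on the way, which is another measure.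

I note it and walk on. My next stop is at the same two bonds, C5-C2 and S8-C3. 49% into the stretch of the path in which the bonds change, the electronic energy at B3LYP-D3(BJ)/def2-SVP in the gas phase stands at 5.3 kcal/mol above the complex of the two partners; C5-C2 is 1.97 Å long (bond order 0.63), S8-C3 is 2.44 Å long (0.57). At 49% of that stretch the path is not yet at its end: the energy there lies 73.3 kcal/mol above the minimum at the product end of the path. Last comes a reaction energy in electronic energy between the minima at the two ends of the path at B3LYP-D3(BJ)/def2-SVP in the gas phase that comes to -68.0 kcal/mol. B3LYP-D3(BJ)/def2-SVP puts this step's reaction energy too high: on the same geometries ωB97M-V/def2-TZVP gives -79.4 kcal/mol.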